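`C[N-:5][N+:1]#[C:8]C(F)(F)F.C/[CH:3]=[CH:2]/C>>C[N:5]1[N:1]=[C:8](C(F)(F)F)[C@@H:3](C)[C@@H:2]1C`

`C[N-:5][N+:1]#[C:8]C(F)(F)F.C/[CH:2]=[CH:3]/CO>>C[N:5]1[N:1]=[C:8](C(F)(F)F)[C@H:3](CO)[C@H:2]1C`

The two reactions shown share their class: either one, taken from left to right as drawn, is a 1,3-dipolar cycloaddition of a nitrile imine to an alkene.

One change separates the two drawings: the group on C3 of the alkene is a methyl group in the methyl member and a hydroxymethyl group in the hydroxymethyl member. Left-hand side, in each reaction: two separate molecules. One is the nitrile imine, with the formal minus charge on N5, the formal plus charge on N1, and C8 triply bonded to N1. The other is the alkene, with C3 doubly bonded to C2. Right-hand side: one molecule, a five-membered ring of N5, N1, C8, C3 and C2, with no formal charges. For both members, two bonds are new there: C8-C3 and N5-C2. C3-C2 drops to a single bond, and C8-N1 is double where it was triple. No pair of atoms bonded on the left-hand side comes apart. Now the changed group: on the left-hand side it stands directly on the alkene carbon C3, and on the right-hand side directly on the ring carbon C3, which carries the new bond to C8. So it sits on an atom whose bonds change, at both ends. In the hydroxymethyl member the oxygen is attached to the group's own carbon.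

At neither level is a structure relaxed again: reactants and products stand as optimised at B3LYP-D3(BJ)/def2-SVP; what is compared throughout is the electronic reaction energy in the gas phase; for both members the reaction energy is taken between the separate, relaxed molecules of the two sides, right-hand side less left-hand side; which member has the lower, that is the more negative, reaction energy is said only for differences above 1.0 kcal/mol.

At M06-2X/def2-TZVP the methyl member shows a reaction energy of -72.0 kcal/mol, the hydroxymethyl member one of -74.0 kcal/mol; the two differ by 2.0 kcal/mol, with the hydroxymethyl member the lower.

Taken at ωB97M-V/def2-TZVP, the reaction energy is -75.4 kcal/mol in the methyl member's case and -77.4 kcal/mol in the hydroxymethyl member's: a difference of 2.0 kcal/mol, and the hydroxymethyl member lies lower.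

Run the hydroxymethyl member's reaction forwards and the methyl member's backwards, on paper: the energy of that exchange is the hydroxymethyl member's reaction energy less the methyl member's.

Putting ωB97M-V/def2-TZVP in place of M06-2X/def2-TZVP shifts the methyl member's reaction energy by -3.4 kcal/mol and the hydroxymethyl member's by -3.4 kcal/mol; the difference is -2.0 kcal/mol both times: unchanged to the tenth.

The count for this class covers 149 pairs built from 178 reactions: 0.2 kcal/mol is the median size of a difference's change, 3.3 kcal/mol that of a reaction energy's shift; in eight pairs out of ten the change is 0.5 kcal/mol or less; a lower member can be named at M06-2X/def2-TZVP in 97 pairs: at ωB97M-V/def2-TZVP the same member is lower in 94, the other in none, and the call is too close in 3; this pair was itself counted.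

Looking ahead to the next pair of this class, take the difference as it stands at M06-2X/def2-TZVP and use that value at ωB97M-V/def2-TZVP: eight pairs out of ten stay within 0.5 kcal/mol; of the 97 ranked pairs the ranking survives in 94; the 0.2 kcal/mol of a difference compares with 3.3 kcal/mol for a reaction energy on its own: at least double; the accuracy of either level is not what these counts test.

In this pair the difference is the same to the tenth at both settings, within the rule's 0.5 kcal/mol; and the hydroxymethyl member keeps the lower reaction energy from M06-2X/def2-TZVP to ωB97M-V/def2-TZVP.

How often such an estimate holds was counted on some computed cases of the class; for further cases it may hold less often.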